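I start with what the forecaster could see. It had the two drawn structures, `C=COCC(=C)c1cccnc1` and `C=C(CCC=O)c1cccnc1`, the list of bonds that change, and the boat shape of the ring of six reacting atoms. It had no energy, no length and no bond order from any calculation.

I read the drawing myself. With labels the step is `c1cncc([C:3]([CH2:8][O:9][CH:1]=[CH2:2])=[CH2:7])c1>>c1cncc([C:3](=[CH2:8])[CH2:7][CH2:2][CH:1]=[O:9])c1`. C2-C7 forms. O9-C8 breaks. C1-O9 rises to a double bond, and so does C8-C3. C2-C1 drops to a single bond, and C3-C7 does the same. The pyridyl ring stands on C3, the middle carbon of the three-carbon unit C7, C3, C8. An allyl vinyl ether goes in, an aldehyde comes out.

Now the forecaster's reasoning, step by step. The forecaster reasoned that the pyridyl group would stay conjugated with a double bond on either side of the step. It thought the group would therefore neither help nor hinder strongly. The forecaster argued that the boat should cost extra repulsion compared with a chair. It expected the barrier to sit above that of an ordinary chair rearrangement of this kind for that reason. On geometry, the forecaster pictured a boat as somewhat looser than a chair. It expected the forming carbon-carbon contact to be still long and the carbon-oxygen bond to be clearly stretched. The forecaster judged both bonds to be roughly midway between intact and absent, and it thought the double-bond shifts would be only partly done. The forecaster concluded that the transition state should lie near the middle of the path.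

That is the forecast. I move on to the optimised saddle point and take geometry before energy.

The new bond comes up as the opening question. The optimised structure has a C2-C7 distance of 2.37 Å at the transition state, on the way to a C2-C7 distance of 1.54 Å at the product end of the path. On this contact, the blind forecast of 2.30 Å for C2-C7 at the transition state was 0.07 Å too short, which counts as a hit.

Next, the bond to oxygen. It starts from an O9-C8 distance of 1.42 Å at the reactant end of the path, and the saddle point shows an O9-C8 distance of 1.94 Å at the transition state. The forecast of 2.00 Å for O9-C8 was 0.06 Å too long, which counts as a hit.

How far have the bonds come? I need a convention for that: by bond order is meant the Wiberg bond order in the IAO basis, by charge the IAO charge, at B3LYP-D3(BJ)/def2-SVP. The computed values are a bond order of 0.32 for C2-C7 at the transition state and a bond order of 0.42 for O9-C8. As progress, C2-C7 has covered 32% of the way to its product bond order, and O9-C8 has covered 56% of the way to its product bond order. I note that at the transition state, O9-C8 is further along than C2-C7. The four bonds that only change their order come next. I find a bond order of 1.40 for C1-O9 at the transition state and a bond order of 1.35 for C8-C3. The other pair shows a bond order of 1.52 for C2-C1 and a bond order of 1.48 for C3-C7. The analysis also yields a synchronicity of 0.73 at the transition state, and along the path the bonds change in one stage.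

Where on the path does that put the saddle point? In the calculation, the two forming and breaking bonds have made 44% of their change in bond order on average at the transition state. As to position, the blind forecast that the transition state would be central holds: the transition state is central.

Only the energies remain. One convention again: energies are given in free energy (harmonic, 1 atm) at ωB97M-V/def2-TZVP//B3LYP-D3(BJ)/def2-SVP in the gas phase, unless something else is named, and a barrier is counted from the minimum at the reactant end of the path. From ether to aldehyde the calculation gives a reaction energy of -17.6 kcal/mol in free energy (harmonic, 1 atm) between the minima at the two ends of the path at ωB97M-V/def2-TZVP//B3LYP-D3(BJ)/def2-SVP in the gas phase. The climb through the boat comes out as a 34.4 kcal/mol barrier in free energy (harmonic, 1 atm) above the minimum at the reactant end of the path at ωB97M-V/def2-TZVP//B3LYP-D3(BJ)/def2-SVP in the gas phase. For this height, the blind forecast of 33.0 kcal/mol for the barrier in free energy (harmonic, 1 atm) above the minimum at the reactant end of the path at ωB97M-V/def2-TZVP//B3LYP-D3(BJ)/def2-SVP in the gas phase was 1.4 kcal/mol too low, which counts as a hit.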